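At the reactant end of the path stand two partners: a chain of three heavy atoms and an alkyne. The step as drawn is `[CH:7]#[N+:9][NH-:2].Clc1ccc(C[C:5]#[CH:3])cc1>>Clc1ccc(C[c:5]2[nH:2][n:9][cH:7][cH:3]2)cc1`. As drawn, from left to right, this step is a 1,3-dipolar cycloaddition of a nitrile imine to an alkyne.

Take `[CH:7]#[N+:9][NH-:2]` atom by atom. C7 carries one hydrogen and a triple bond to N9. N9 bears the positive charge and stands between C7 and N2. N2 carries one hydrogen and bears the negative charge. C7 and N2 are the two ends of this chain.

Now take `Clc1ccc(C[C:5]#[CH:3])cc1`. Its triple bond joins C3 and C5. C3 carries one hydrogen. C5 carries a methylene group, and that group is joined to a benzene ring with a chlorine atom on the opposite ring carbon.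

Set these two drawings beside the product, `Clc1ccc(C[c:5]2[nH:2][n:9][cH:7][cH:3]2)cc1`. Two bonds form: C7-C3 and N2-C5. In the product, C5 is bonded to N2 and C3, and N9 is bonded to N2 and C7, so a ring of five atoms closes. The hydrogens on C7, N2 and C3 stay where they are drawn, and the methylene group stays on C5.

Energies and bond orders come next, and two conventions go with them. Read every energy as electronic energy at B3LYP-D3(BJ)/def2-SVP in the gas phase unless the sentence names something else, and every barrier as measured from the complex of the two partners. By bond order is meant the Wiberg bond order in the IAO basis.

Two pairs of atoms are the ones to watch: C7 with C3, and N2 with C5. Once 3% of the stretch of the path in which the bonds change lies behind, the electronic energy at B3LYP-D3(BJ)/def2-SVP in the gas phase has come to 7.4 kcal/mol above the complex of the two partners; C7-C3 measures 2.56 Å (bond order 0.09), N2-C5 measures 2.62 Å (0.07).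

Where on the path does the transition state lie? 20% of the stretch of the path in which the bonds change lies before the transition state.

How high is the climb to the transition state? The calculation gives a barrier of 10.4 kcal/mol at B3LYP-D3(BJ)/def2-SVP in the gas phase, in electronic energy, above the complex of the two partners, and right beside it stands a barrier of 12.2 kcal/mol at ωB97M-V/def2-TZVP//B3LYP-D3(BJ)/def2-SVP in the gas phase, in electronic energy, above the complex of the two partners.

How far have the two forming bonds come at the transition state? At the transition state the two forming bonds stand, on average, at 16% of their change in bond order; under 40% counts as early and over 60% as late, so it is early; the per cent of the stretch measures something else, the place on the way. Along the path the bonds change in one stage.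

Return now to the pairs C7 with C3 and N2 with C5. Once 99% of the stretch of the path in which the bonds change lies behind, the electronic energy at B3LYP-D3(BJ)/def2-SVP in the gas phase has come to 96.2 kcal/mol below the complex of the two partners; C7-C3 measures 1.45 Å (bond order 1.27), N2-C5 measures 1.46 Å (1.17).

From the point at 99% of that stretch the energy has 8.9 kcal/mol yet to fall to the minimum at the product end of the path. The step as drawn has a -105.1 kcal/mol reaction energy at B3LYP-D3(BJ)/def2-SVP in the gas phase, in electronic energy, between the minima at the two ends of the path.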